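Let us start with what sits on the ring in `C/C(Br)=[C:2]1/[CH2:8][C:1](=O)[O:3]1`. We have a ring of four atoms: C2, C8, C1 and O3. C1 carries the carbonyl oxygen, C8 is a plain methylene, and O3 bridges C1 and C2. C2 also carries an exocyclic double bond to a carbon that bears a methyl group and a bromine. That substituted carbon stands outside the ring, and it keeps its groups on both paths.

Two bonds break on each path, and the two paths cut the ring along different lines. One cut gives carbon dioxide: `C/C(Br)=[C:2]1/[CH2:8][C:1](=O)[O:3]1>>CC(Br)=[C:2]=[CH2:8].O=[C:1]=[O:3]`. Here C8-C1 breaks and O3-C2 breaks, while C8-C2 rises to a double bond and C1-O3 rises to a double bond. An allene stays behind with the methyl group and the bromine on its end. The other cut releases a ketene: `C/C(Br)=[C:2]1/[CH2:8][C:1](=O)[O:3]1>>CC(Br)=[C:2]=[O:3].O=[C:1]=[CH2:8]`. Now C8-C2 breaks and C1-O3 breaks, while C8-C1 rises to a double bond and O3-C2 rises to a double bond. The parent ketene leaves, and the methyl and the bromine end up on a second ketene.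

Before any number, we take up a blind forecast made from these structures. The forecaster argued that C1-O3 would be the weakest single bond in the ring. The forecaster reasoned that O3 would keep its electrons as that bond broke. The methyl group and the bromine should support that polarization. The forecaster thought that the parent ketene would be a very easy product to form. O3-C2 should be stronger, with partial double-bond character from the oxygen lone pair. The forecaster judged that the allene would be a high-energy cumulene. The forecaster thought that the stability of carbon dioxide would help the transition state little. The forecaster expected that the loss of a ketene path would have the lower barrier, and that a definite gap would separate the two.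

Energies are given in electronic energy at ωB97M-V/def2-TZVP//B3LYP-D3(BJ)/def2-SVP in the gas phase, unless something else is named, and a barrier is counted from the reactant at its lowest located minimum. The blind forecast that the loss of a ketene path would have the lower barrier holds: the barrier in electronic energy above the reactant at its lowest located minimum at ωB97M-V/def2-TZVP//B3LYP-D3(BJ)/def2-SVP in the gas phase on the loss of carbon dioxide path, 52.4 kcal/mol, is higher than that on the loss of a ketene path, 49.2 kcal/mol. Concerning the size of the gap, the blind forecast of 8.0 kcal/mol for the gap by which the loss of a ketene path would lie below the other, both barriers taken in electronic energy above the reactant at its lowest located minimum at ωB97M-V/def2-TZVP//B3LYP-D3(BJ)/def2-SVP in the gas phase, came out 4.8 kcal/mol too large.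

Side by side, the barrier in electronic energy above the reactant at its lowest located minimum at ωB97M-V/def2-TZVP//B3LYP-D3(BJ)/def2-SVP in the gas phase of the loss of a ketene path lies 3.2 kcal/mol below that of the loss of carbon dioxide path, and the loss of a ketene path is favoured over the loss of carbon dioxide path, of the paths computed. Behind this verdict stands ωB97M-V/def2-TZVP; three quarters of the levels tried name the same path. We also want the level of our geometries on the board. The barrier in electronic energy above the reactant at its lowest located minimum at B3LYP-D3(BJ)/def2-SVP in the gas phase on the loss of carbon dioxide path, 47.8 kcal/mol, and that on the loss of a ketene path, 47.2 kcal/mol, are about the same. Now we turn to the separated products: the reaction energy in electronic energy between the separate, relaxed molecules of the two sides at ωB97M-V/def2-TZVP//B3LYP-D3(BJ)/def2-SVP in the gas phase on the loss of a ketene path, 34.2 kcal/mol, is higher than that on the loss of carbon dioxide path, 1.8 kcal/mol.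

Next we walk each path to its saddle point and ask how far the ring has come apart. Bond orders are Wiberg bond orders in the IAO basis and charges are IAO charges, at B3LYP-D3(BJ)/def2-SVP. On average the two breaking bonds stand at 62% of their change in bond order at the transition state of the loss of carbon dioxide path, and the transition state of the loss of carbon dioxide path is late. We do the same for the other cut. On average the two breaking bonds stand at 55% of their change in bond order at the transition state of the loss of a ketene path, and the transition state of the loss of a ketene path is central.

Which of the two breaking bonds has moved further on each path? At the transition state of the loss of carbon dioxide path, O3-C2 is further along than C8-C1, and C1-O3 is further along than C8-C2 at the transition state of the loss of a ketene path. How evenly do the two bonds move? The synchronicity at the transition state of the loss of carbon dioxide path, 0.70, is larger than that at the transition state of the loss of a ketene path, 0.43.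

Then we write the charges on the ring atoms beside each other, one pair of atoms at a time. The charge on C8 at the transition state of the loss of carbon dioxide path, -0.39 e, is more negative than that at the transition state of the loss of a ketene path, -0.33 e, and the charge on C1 at the transition state of the loss of carbon dioxide path, 0.60 e, is more positive than that at the transition state of the loss of a ketene path, 0.56 e. At the oxygen of the ring, the charge on O3 at the transition state of the loss of a ketene path, -0.55 e, is more negative than that at the transition state of the loss of carbon dioxide path, -0.51 e. At the ring carbon that holds the exocyclic double bond, the charge on C2 at the transition state of the loss of a ketene path, 0.26 e, is more positive than that at the transition state of the loss of carbon dioxide path, 0.19 e.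

And the charge on C2 at the transition state, does it go along with the barrier here?

In this pair the lower barrier in electronic energy above the reactant at its lowest located minimum at ωB97M-V/def2-TZVP//B3LYP-D3(BJ)/def2-SVP in the gas phase goes with the more positive charge on C2 at the transition state.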